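`CC(=O)[C:6]#[N+:4][N-:3]C.C[C:9](C=O)=[CH2:8]`

You have two bonds to make in this step, C6-C9 and N3-C8, and here they are in the reaction as drawn: `CC(=O)[C:6]#[N+:4][N-:3]C.C[C:9](C=O)=[CH2:8]>>CC(=O)[C:6]1=[N:4][N:3](C)[CH2:8][C@:9]1(C)C=O`. Does anything have to break? No bond is drawn as broken outright, but two drawn bonds change: C9-C8 drops to a single bond, and C6-N4, triple on the left, stands double on the right. As drawn, from left to right, this step is a 1,3-dipolar cycloaddition of a nitrile imine to an alkene.

Now read the partners. In the first molecule, C6 carries the acetyl group, N3 carries a methyl group and the formal negative charge, and N4 has the formal positive charge. In the second molecule, C8 is a methylene end, and C9 bears a methyl group and a formyl group. So C6 meets C9, N3 meets C8, and the product carries a five-membered ring of C6, N4, N3, C8 and C9, with the acetyl group on C6 and both the methyl and the formyl group on C9.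

Where do the energies come from? The saddle point and the minima on both sides were optimised at B3LYP-D3(BJ)/def2-SVP, and every other level you meet here is a single point on those geometries. That leaves questions open for you. How high is the barrier of this step at each level, and how far does the number differ from one level to the next? The setting, unless another is named: electronic energy, B3LYP-D3(BJ)/def2-SVP, the gas phase, with a barrier measured from the separated molecules.

Take the shifts first, one level at a time. Start with the first of the two single points. Set against B3LYP-D3(BJ)/def2-SVP, M06-2X/6-311+G(d,p)//B3LYP-D3(BJ)/def2-SVP raises the barrier, counted from the separated molecules, by 4.6 kcal/mol; both barriers are in electronic energy in the gas phase. And the second, on the very same geometries? Set against B3LYP-D3(BJ)/def2-SVP, ωB97X-D/def2-SVP//B3LYP-D3(BJ)/def2-SVP raises the barrier, counted from the separated molecules, by 3.0 kcal/mol; both barriers are in electronic energy in the gas phase.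

You have the differences now, so what are the barriers themselves? The barrier in electronic energy above the separated molecules in the gas phase, always with the saddle point and the minima on both sides as optimised at B3LYP-D3(BJ)/def2-SVP, comes to 1.4 kcal/mol at B3LYP-D3(BJ)/def2-SVP, 6.0 kcal/mol at M06-2X/6-311+G(d,p) and 4.4 kcal/mol at ωB97X-D/def2-SVP.

Where else can you start the count? The calculation offers a 10.0 kcal/mol barrier above the complex of the two partners, in electronic energy at B3LYP-D3(BJ)/def2-SVP in the gas phase. Counted from the complex of the two partners the barrier in electronic energy at B3LYP-D3(BJ)/def2-SVP in the gas phase is 8.6 kcal/mol higher than counted from the separated molecules. The depth of the complex is no sharp number here: in a double-zeta basis close partners borrow each other's basis functions, and that lowers both the complex and the transition state by a few kcal/mol against the separated molecules.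

Now leave the saddle point and look at the two ends of the path, the reactants on the left and the ring on the right. What energy separates them? In the calculation, the step comes with a reaction energy that comes to -65.6 kcal/mol between the separate, relaxed molecules of the two sides, in electronic energy at B3LYP-D3(BJ)/def2-SVP in the gas phase. Next comes a reaction energy that comes to -68.9 kcal/mol between the separate, relaxed molecules of the two sides, in electronic energy at M06-2X/6-311+G(d,p)//B3LYP-D3(BJ)/def2-SVP in the gas phase. The third level brings a reaction energy that comes to -74.6 kcal/mol between the separate, relaxed molecules of the two sides, in electronic energy at ωB97X-D/def2-SVP//B3LYP-D3(BJ)/def2-SVP in the gas phase.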